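We start at the drawing: `n1[cH:1][c:7]2[n:6](-[c:5]3[cH:4]ccc[c:10]3[O:3]C)[c:2](n(c2nc1NC1CC1)-c1cc(ccc1)OC)=[O:9]`. The source of both geometries and energies is OrbMol v2, which is a neural network potential. We walk in from the outer end, where a methoxy group sits on a benzene ring, meta to that ring's bond to a nitrogen of the core. That nitrogen belongs to a five-membered ring, and from it we step to the carbonyl carbon C2, which holds O9, and on to N6. N6 is bonded to C7, a fusion atom shared with a pyrimidine ring. Around that pyrimidine we pass a cyclopropylamino group on the carbon between the ring nitrogens, and H1 sits on the ring carbon bonded to C7. Back at N6, a single bond runs out to C5 of a second benzene ring, and this N6-C5 bond is our moving part.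

The motion is a turn around the bond linking two aromatic rings, by way of the flat form. Of the four atoms beside the axis, C2 bears a carbonyl oxygen, C7 belongs to a fused ring, C4 bears a hydrogen and C10 bears a methoxy group. We label the remaining players as well: the hydrogen on C4 is H4, and the oxygen of the methoxy group on C10 is O3. Each side of the core therefore meets one side of the ring.

The drawing leaves several things open. How far does the ring stand out of the plane of the core at rest? Which edge passes which on the way through? Which atoms meet there, and do the axis and the angles beside it give way? How high is the top, and do the two ends lie level?

We take the shape first. In the starting form the twist about N6-C5 is about 70°, at the top of the barrier 7°, in the final form about 70°. The torsion C7-N6-C5-C10 measures -173° at the top of the barrier. At the top of the barrier C7 faces C4 and C2 faces C10. A second flat form, C7 beside C10, was left out. At the top of the barrier, where C7 meets C4, H1···H4 is down to 1.84 Å. On the edge where C2 faces C10, the closest contact at the top of the barrier is O9···O3 at 2.49 Å. N6-C5 moves from 1.42 Å through 1.44 Å at the top of the barrier to 1.42 Å. The angle N6-C5-C10 reads 126° at the top of the barrier, against 119° in the starting form and 119° in the final form.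

The potential was built to copy ωB97M-V in def2-TZVPD. With the geometry on the board, we turn to the energies. Numbers mean gas-phase electronic energy, counted from the first minimum. The end lies at 0.0 kcal/mol against the start, which counts as level. Between these two forms, the path runs over a saddle point 19.9 kcal/mol above the start. The barrier comes from a single initial conformer.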